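Which bonds change in the step `c1coc(/[CH:2]=[CH:3]\[CH2:4][N:8]=[N+:7]=[N-:1])c1>>c1coc([C@@H:2]([N:1]=[N+:7]=[N-:8])[CH:3]=[CH2:4])c1`, and what barrier does it have?

In the reactant, the azide chain is attached through N8 to C4, a methylene carbon. C4 is bonded to C3, which carries one hydrogen and is joined by a cis double bond to C2. C2 carries one hydrogen and the furan ring, bonded through the ring carbon next to the ring oxygen. The terminal azide nitrogen, N1, carries the formal negative charge, and the central nitrogen, N7, the formal positive charge.

The step drawn here, read from left to right, is a [3,3]-sigmatropic shift of an allylic azide (Winstein rearrangement).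

The bond N1-C2 forms, joining the terminal nitrogen to the carbon that bears the furan ring, and N8-C4 breaks. C4-C3 rises to a double bond, and C3-C2 drops to a single bond. The product `[CH2:4]=[CH:3][C@H:2]([N:1]=[N+:7]=[N-:8])c1ccco1` has C2 as a stereocentre, bearing one hydrogen, the furan ring, C3 and the azide through N1; C4 is now a terminal methylene end, and N8 the terminal azide nitrogen with the formal negative charge.

Gas phase, electronic energies, barriers from the reactant at its lowest located minimum; the geometries come from B3LYP-D3(BJ)/def2-SVP.

Between B3LYP/def2-SVP and B3LYP-D3(BJ)/def2-SVP this step's barrier moves by -1.7 kcal/mol: from 28.3 kcal/mol to 26.6 kcal/mol.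

The class's own record, 71 steps computed alike: a median move of -2.7 kcal/mol, eight of ten from -3.1 kcal/mol to -2.0 kcal/mol: this step lies over the upper end of that span.

For a next step of this class computed alike, add the class's median to its barrier at B3LYP/def2-SVP and allow 0.7 kcal/mol either way for the barrier at B3LYP-D3(BJ)/def2-SVP: the sum lay that near in eight of ten or more of the steps counted.

For this step the sum of 28.3 kcal/mol and the median is 25.6 kcal/mol; the barrier at B3LYP-D3(BJ)/def2-SVP is 26.6 kcal/mol, 1.0 kcal/mol away, outside the allowance; without the median the distance is 1.7 kcal/mol.

The 71 steps counted include this step.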